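We start at the board with `Fc1ccc([C:3]#[CH:9])cc1.C[B:2](C)[Cl:5]>>C[B:2](C)/[C:3](c1ccc(F)cc1)=[CH:9]\[Cl:5]`: C3 carries a para-fluorophenyl ring, C9 carries one hydrogen, and B2 carries two methyl groups alongside Cl5. The step drawn here, read from left to right, is a haloboration of an alkyne, boron and the halogen adding to one side over four centres. Partner A is `[CH:9]#[C:3]c1ccc(F)cc1`, which bears C3 and C9, and partner B is `C[B:2](C)[Cl:5]`, which bears B2 and Cl5.

Let us read the two sides against each other. Two bonds form, C3-B2 and C9-Cl5, and one breaks, B2-Cl5. Boron has to end up on C3, the carbon with the ring, and chlorine on C9, the carbon with the hydrogen. C3-C9 is drawn triple on the left and double on the right. So the chlorine has to travel from boron across to carbon, and that raises our questions. Does Cl5 leave B2 and only then reach C9, or is there one passage with nothing in between? What does the saddle point look like? Which of the partners pays more to get into shape?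

Take the path itself. The path has a single stage. At its saddle point the optimised structure has C3-B2 at 1.77 Å and C9-Cl5 at 2.41 Å and B2-Cl5 at 2.01 Å at the transition state. For comparison, we write up B2-Cl5 measuring 1.79 Å at the reactant end of the path. Beside it go C3-B2 measuring 1.59 Å at the product end of the path and C9-Cl5 measuring 1.75 Å.

Now we want a scale for these changes: by bond order is meant the Wiberg bond order in the IAO basis, by charge the IAO charge, at B3LYP-D3(BJ)/def2-SVP. On that scale, C3-B2 has covered 59% of the way to its product bond order at the transition state, and C9-Cl5 has covered 24% of the way to its product bond order. For the bond being given up, B2-Cl5 has covered 39% of the way to its product bond order. Between the two new bonds, at the transition state, C9-Cl5 is less advanced than C3-B2. On average the three forming and breaking bonds stand at 41% of their change in bond order at the transition state, and the transition state is central. What about the chlorine's passage from boron to carbon? Along the path B2-Cl5 and C9-Cl5 change together.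

What happens to the charge on the two atoms that meet? We put -0.21 e on C9 at the reactant end of the path beside -0.02 e on C9 at the transition state. For the chlorine, we put -0.12 e on Cl5 at the reactant end of the path beside -0.22 e on Cl5 at the transition state.

How high is the climb? For the energies, unless something else is named, an energy here is a free energy (low modes after Grimme, 1 M) at ωB97M-V/def2-TZVP on geometries from B3LYP-D3(BJ)/def2-SVP in the gas phase and a barrier is counted from the separated molecules. The calculation gives a barrier of 33.5 kcal/mol at ωB97M-V/def2-TZVP//B3LYP-D3(BJ)/def2-SVP in the gas phase, in free energy (low modes after Grimme, 1 M), above the separated molecules.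

What does it cost to bend each partner into shape? The electronic distortion energy of partner B at B3LYP-D3(BJ)/def2-SVP in the gas phase, 26.8 kcal/mol, is larger than that of partner A, 15.6 kcal/mol. The 15.6 kcal/mol of electronic energy to distort partner A, the 26.8 kcal/mol of electronic energy to distort partner B and the electronic interaction energy of -24.1 kcal/mol between them add up to the barrier of 18.3 kcal/mol in electronic energy above the separated molecules at B3LYP-D3(BJ)/def2-SVP in the gas phase.

And where does the step end? It closes with a 3.6 kcal/mol reaction energy at ωB97M-V/def2-TZVP//B3LYP-D3(BJ)/def2-SVP in the gas phase, in free energy (low modes after Grimme, 1 M), between the separate, relaxed molecules of the two sides.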